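The bonds to make and break stand in this drawing: `Cl[C:2]#[N+:8][O-:9].CCN(C)[C:7]#[N:1]>>CCN(C)[c:7]1[o:9][n:8][c:2](Cl)[n:1]1`. As drawn, from left to right, this step is a 1,3-dipolar cycloaddition of a nitrile oxide to a cyano group.

Two bonds form, C2-N1 and O9-C7, and no drawn bond breaks outright. On the left, `[O-:9][N+:8]#[C:2]Cl` is the nitrile oxide: C2 carries a chlorine and a triple bond to N8, N8 has the formal plus charge, and O9, singly bound to N8, has the formal minus charge. The partner `CCN(C)[C:7]#[N:1]` holds the cyano group, with C7 triple-bonded to N1. C7 also carries a second nitrogen, unlabelled, and that nitrogen bears one ethyl and one methyl group. Neither C2 nor C7 carries a hydrogen. On the right, `CCN(C)[c:7]1[n:1][c:2](Cl)[n:8][o:9]1` is a neutral five-membered ring running O9, N8, C2, N1, C7 and back to O9, made of two carbons, two nitrogens and one oxygen. The former triple bonds, C2-N8 and N1-C7, are drawn as ring bonds there. The formal charges on N8 and O9 are absent from this drawing.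

All barriers rest on electronic energies from B3LYP-D3(BJ)/def2-SVP; the geometries are those optimised in the gas phase, and a solvent model enters by single-point energies on them; the zero of every barrier is the separated molecules. In the gas phase this step's barrier is 5.0 kcal/mol; in a conductor-like polarizable continuum model of toluene it is 7.6 kcal/mol; the shift with the change of medium is +2.6 kcal/mol. Taking the 66 counted steps of the class together, the shifts centre on a median of +2.0 kcal/mol, with eight of ten inside +1.4 kcal/mol to +2.7 kcal/mol; this step, itself counted, lies within that span. With a further step of the class in view, the barrier in the gas phase plus 2.0 kcal/mol serves as the estimate of the one in the conductor-like model of toluene; the margin that goes with the estimate is 0.7 kcal/mol (so far does the span reach from its median); the margin speaks of the shift alone and leaves open whether the continuum model is right. Carried out on this step, the rule gives 5.0 kcal/mol plus 2.0 kcal/mol, that is 7.0 kcal/mol, and the calculation in the conductor-like model of toluene has 7.6 kcal/mol, so that 0.6 kcal/mol lies between the two, inside the margin; without the 2.0 kcal/mol of the rule the gap is 2.6 kcal/mol.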